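A: Here is one four-membered ring with two ways to open. The Z-alkene path is drawn as `CO[C:3]1=[C:6](OC)[C@@H:1](c2ccoc2)[C:7]1=O>>CO[C:3](/[C:6](OC)=[CH:1]/c1ccoc1)=[C:7]=O`.

B: Walk me through the ring.

A: It holds C1, C3, C6 and C7. C7 is the carbonyl carbon. C3 and C6 share the ring double bond, and each carries a methoxy group. C1 bears a hydrogen and a furan ring.

B: And what happens to it?

A: C7-C1 breaks. That opens the ring. C7-C3 rises to a double bond, which leaves C7 as the middle carbon of a ketene. C3-C6 drops to a single bond. C6-C1 rises to a double bond, and C1 keeps its hydrogen and its furan ring.

B: Then where is the fork?

A: At that new alkene. The E-alkene path starts from `CO[C:3]1=[C:6](OC)[C@H:1](c2ccoc2)[C:7]1=O`, the same ring drawn with the opposite stereo mark at C1, and ends at `COC(=C=O)/C(=C\c1ccoc1)OC`. The starting rings as drawn are mirror images, and either enantiomer can take either path. The same bond breaks in both drawings. The paths go by the names Z-alkene and E-alkene.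

B: With the bonds alike, the questions are plain. How far along is each transition state? How high is each barrier? And where do the two transition states differ?

A: Take the position along the path to begin with, and one convention for what comes next: bond orders are Wiberg bond orders in the IAO basis and charges are IAO charges, at B3LYP-D3(BJ)/def2-SVP. For the ring opening, the transition state is late in both paths.

B: Now the heights, please.

A: Unless something else is named, an energy here is an electronic energy at ωB97M-V/def2-TZVP on geometries from B3LYP-D3(BJ)/def2-SVP in the gas phase, and a barrier is counted from the minimum at the reactant end of the path. On that footing, from the Z-alkene path to the E-alkene path the barrier in electronic energy above the minimum at the reactant end of the path at ωB97M-V/def2-TZVP//B3LYP-D3(BJ)/def2-SVP in the gas phase goes up by 3.2 kcal/mol, from 27.6 kcal/mol to 30.8 kcal/mol.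

B: What does the calculation say of the two paths, then?

A: With those two barriers in hand, the Z-alkene path is favoured over the E-alkene path, of the paths computed.

B: What about the ketenes themselves, set against the ring?

A: Between the two ends, the reaction energy in electronic energy between the minima at the two ends of the path at ωB97M-V/def2-TZVP//B3LYP-D3(BJ)/def2-SVP in the gas phase on the E-alkene path, 18.5 kcal/mol, is higher than that on the Z-alkene path, 16.7 kcal/mol.

B: Back to the transition states. What do the breaking bond and its carbon end at C1 look like on each path?

A: The two paths are about the same in the C7-C1 distance and the charge on C1, all at the transition state.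

B: Then look at the other end of that bond. What does C7 carry on each path?

A: The Z-alkene path shows a charge of 0.33 e on C7 at the Z-alkene transition state, and the E-alkene path shows a charge of 0.35 e on C7 at the E-alkene transition state.

B: One last check on the energies. What are the two barriers at the level that supplied the geometries?

A: The Z-alkene path comes to a 21.9 kcal/mol barrier in electronic energy above the minimum at the reactant end of the path at B3LYP-D3(BJ)/def2-SVP in the gas phase on the Z-alkene path, and the E-alkene path comes to a 25.9 kcal/mol barrier in electronic energy above the minimum at the reactant end of the path at B3LYP-D3(BJ)/def2-SVP in the gas phase on the E-alkene path.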